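`[N-:9]=[N+:7]=[O:8].CC(C)(C)[CH:1]=[CH2:3]>>CC(C)(C)[C@H:1]1[N:9]=[N:7][O:8][CH2:3]1`

`[N-:9]=[N+:7]=[O:8].C[Si](C)(C)O[CH:1]=[CH2:3]>>C[Si](C)(C)O[C@@H:1]1[N:9]=[N:7][O:8][CH2:3]1`

The two reactions shown share their class: either one, taken from left to right as drawn, is a 1,3-dipolar cycloaddition of nitrous oxide to an alkene.

The single change between the two structures lies on C1 of the alkene: the tert-butyl member carries a tert-butyl group there, the trimethylsiloxy member a trimethylsiloxy group. The left-hand side of each reaction holds two separate molecules: nitrous oxide, the chain N9, N7, O8 with a formal negative charge on N9 and a formal positive charge on N7, and the alkene, with a double bond between C1 and C3. The right-hand side holds one molecule, a five-membered ring of C1, N9, N7, O8 and C3. In both members two bonds form: O8-C3 joins the oxygen to the methylene end of the alkene, and N9-C1 joins the terminal nitrogen to the substituted carbon. C3-C1 drops to a single bond, and O8-N7 drops to a single bond. No bond breaks as drawn, and both formal charges are gone. The changed group sits directly on C1, an atom whose bonds change, on both sides: on an alkene carbon on the left, on a ring carbon bonded to N9 on the right. Its attachment atom is a carbon in the tert-butyl member and an oxygen in the trimethylsiloxy member, where the silicon stands one bond further off.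

Lower means further towards the negative; at 1.0 kcal/mol or less apart, two reaction energies are too close to call; the level B3LYP-D3(BJ)/def2-SVP and electronic energy are common to the four reaction energies; either member's reaction energy is a difference between the separate, relaxed molecules of the two sides: right-hand side less left-hand side; structures are not part of the comparison: reactants and products are the gas-phase ones in both media.

In the gas phase the tert-butyl member shows a reaction energy of -9.3 kcal/mol, the trimethylsiloxy member one of -6.9 kcal/mol; the tert-butyl member's reaction energy is the lower of the two, by 2.4 kcal/mol.

Taken in a conductor-like polarizable continuum model of toluene, the reaction energy is -10.7 kcal/mol in the tert-butyl member's case and -7.4 kcal/mol in the trimethylsiloxy member's; the difference comes to 3.3 kcal/mol, and the lower value belongs to the tert-butyl member.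

The difference, the trimethylsiloxy member's reaction energy less the tert-butyl member's, is what a formal exchange would cost or give: the trimethylsiloxy member's reaction forwards together with the tert-butyl member's backwards.

On going from the gas phase to the conductor-like model of toluene the reaction energy of the tert-butyl member shifts by -1.4 kcal/mol, the one of the trimethylsiloxy member by -0.5 kcal/mol; that takes the difference from +2.4 kcal/mol to +3.3 kcal/mol: a change of 0.9 kcal/mol.

For 242 counted pairs from 211 reactions of the class, signs aside, the median is 1.0 kcal/mol for a reaction energy's shift and 0.3 kcal/mol for a difference's change, and 0.6 kcal/mol bounds the change in eight pairs out of ten; a lower member can be named in the gas phase in 177 pairs: in the conductor-like model of toluene the same member is lower in 166, the other in none, and the call is too close in 11; the pairs counted for the class include this pair.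

For a pair of the class that was not counted, carry the difference in the gas phase over unchanged; eight times out of ten the difference in the conductor-like model of toluene lies within 0.6 kcal/mol of that; in 166 of the 177 ranked pairs the lower member stays the same; one reaction energy alone shifts by 1.0 kcal/mol in the median, at least double the 0.3 kcal/mol of a difference; what is measured is the change of medium, not the error of the continuum model.

This pair's own difference changes by 0.9 kcal/mol between the two settings, outside the rule's 0.6 kcal/mol; and the tert-butyl member keeps the lower reaction energy from the gas phase to the conductor-like model of toluene.

How often such an estimate holds was counted on some computed cases of the class; for further cases it may hold less often.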